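The reaction `COc1ccc([C:8]2=[C:2](C#N)[C@H:4]3O[C@@H:1]2[CH:7]=[CH:9]3)cc1>>COc1ccc([C:8]#[C:2]C#N)cc1.o1[cH:4][cH:9][cH:7][cH:1]1` asks for two bonds to break, C4-C2 and C1-C8, and for none to form. The reactant carries an oxygen bridge between C1 and C4, the methoxyphenyl group on C8 and the cyano group on C2. With both bonds broken, C8 and C2 depart in one open-chain molecule that keeps the methoxyphenyl and cyano groups. C1, C7, C9, C4 and the oxygen stay in a five-membered ring. In that ring, C4-C9 rises to a double bond, C7-C1 rises to a double bond, and C9-C7 drops to a single bond. C8-C2 is drawn double in the reactant and triple in the product.

The step drawn here, read from left to right, is a retro-Diels-Alder loss of an alkyne from a 7-oxanorbornadiene to a furan.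

The saddle point and the minima on both sides were optimised at B3LYP-D3(BJ)/def2-SVP, and each other level named here is a single point on those geometries. Two questions stand open. How high is the saddle point above the reactant? And how far does that number differ from level to level?

Take the height at the level of the geometry. Barriers are counted from the reactant at its lowest located minimum; unless something else is named they are given in electronic energy, in the gas phase, at B3LYP-D3(BJ)/def2-SVP. The calculation finds a barrier of 33.5 kcal/mol in electronic energy above the reactant at its lowest located minimum at B3LYP-D3(BJ)/def2-SVP in the gas phase. The whole step, read from left to right, carries a 13.2 kcal/mol reaction energy in electronic energy between the separate, relaxed molecules of the two sides at B3LYP-D3(BJ)/def2-SVP in the gas phase.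

What does B3LYP/def2-SVP give on those geometries? Its name differs from that of the geometry's level in the dispersion term. This single point brings a barrier of 32.9 kcal/mol in electronic energy above the reactant at its lowest located minimum at B3LYP/def2-SVP//B3LYP-D3(BJ)/def2-SVP in the gas phase. For the whole step it brings a 3.8 kcal/mol reaction energy in electronic energy between the separate, relaxed molecules of the two sides at B3LYP/def2-SVP//B3LYP-D3(BJ)/def2-SVP in the gas phase. Going from B3LYP-D3(BJ)/def2-SVP to B3LYP/def2-SVP//B3LYP-D3(BJ)/def2-SVP, in electronic energy in the gas phase, moves the barrier, counted from the reactant at its lowest located minimum, by 0.6 kcal/mol, which counts as about the same.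

The next change is one of basis set. What does B3LYP-D3(BJ)/def2-TZVP give for the same saddle point? Here the step has a barrier of 32.1 kcal/mol in electronic energy above the reactant at its lowest located minimum at B3LYP-D3(BJ)/def2-TZVP//B3LYP-D3(BJ)/def2-SVP in the gas phase. Its two sides are separated by a 9.4 kcal/mol reaction energy in electronic energy between the separate, relaxed molecules of the two sides at B3LYP-D3(BJ)/def2-TZVP//B3LYP-D3(BJ)/def2-SVP in the gas phase. Going from B3LYP-D3(BJ)/def2-SVP to B3LYP-D3(BJ)/def2-TZVP//B3LYP-D3(BJ)/def2-SVP, in electronic energy in the gas phase, lowers the barrier, counted from the reactant at its lowest located minimum, by 1.4 kcal/mol.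

One level remains, and its name changes both the functional and the basis set. What does M06-2X/6-31G(d) give? The single point on the saddle point and the minima yields a barrier of 37.5 kcal/mol in electronic energy above the reactant at its lowest located minimum at M06-2X/6-31G(d)//B3LYP-D3(BJ)/def2-SVP in the gas phase. For the whole step it yields a 16.9 kcal/mol reaction energy in electronic energy between the separate, relaxed molecules of the two sides at M06-2X/6-31G(d)//B3LYP-D3(BJ)/def2-SVP in the gas phase. Going from B3LYP-D3(BJ)/def2-SVP to M06-2X/6-31G(d)//B3LYP-D3(BJ)/def2-SVP, in electronic energy in the gas phase, raises the barrier, counted from the reactant at its lowest located minimum, by 4.0 kcal/mol. Outside that comparison, ωB97M-V/def2-TZVP, which benchmarks usually find more accurate, gives this step a barrier of 40.2 kcal/mol and a reaction energy of +17.3 kcal/mol on the same geometries.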